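`FC(F)(F)Oc1cn[c:2]([N:3]=[N+:5]=[N-:9])[n:4]c1`

Question: what number is "the barrier" of the step below, and how does that number move with the kind of energy and the starting point of the count?

In the reactant, the azide group sits on C2 through N3. Its terminal atom N9 carries the formal negative charge, and N5 carries the positive one. C2 stands between two ring nitrogens, one of them N4, and the trifluoromethoxy group sits on the ring carbon across from C2. The reaction as drawn is `FC(F)(F)Oc1cn[c:2]([N:3]=[N+:5]=[N-:9])[n:4]c1>>FC(F)(F)Oc1cn[c:2]2[n:3][n:5][n:9][n:4]2c1`. As drawn, from left to right, this step is an azide-tetrazole ring closure. N4-N9 is the new bond. The product as drawn holds a five-membered ring fused to the six-membered ring.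

How high does the saddle point of this step lie, and what becomes of that height as each further term enters? Barriers are counted from the reactant at its lowest located minimum; unless something else is named they are given in electronic energy, in the gas phase, at ωB97M-V/def2-TZVP//B3LYP-D3(BJ)/def2-SVP. The answer starts from a barrier of 25.0 kcal/mol in electronic energy above the reactant at its lowest located minimum at ωB97M-V/def2-TZVP//B3LYP-D3(BJ)/def2-SVP in the gas phase.

Zero-point energy is the next term, and the step then shows a barrier of 24.4 kcal/mol in electronic energy with zero-point energy above the reactant at its lowest located minimum at ωB97M-V/def2-TZVP//B3LYP-D3(BJ)/def2-SVP in the gas phase. The enthalpy of activation is the difference in enthalpy between the transition state and the reactant, each with its electronic, zero-point and thermal energy. For this step the calculation reports a barrier of 23.7 kcal/mol in enthalpy above the reactant at its lowest located minimum at ωB97M-V/def2-TZVP//B3LYP-D3(BJ)/def2-SVP in the gas phase. Going from electronic energy to enthalpy at B3LYP-D3(BJ)/def2-SVP in the gas phase lowers the barrier, counted from the reactant at its lowest located minimum, by 1.2 kcal/mol.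

Free energy comes next, with a barrier of 25.3 kcal/mol in free energy (harmonic, 1 atm) above the reactant at its lowest located minimum at ωB97M-V/def2-TZVP//B3LYP-D3(BJ)/def2-SVP in the gas phase. Going from electronic energy to free energy (harmonic, 1 atm) at B3LYP-D3(BJ)/def2-SVP in the gas phase moves the barrier, counted from the reactant at its lowest located minimum, by 0.4 kcal/mol, which counts as about the same. What do the low modes do? Their treatment brings a barrier of 25.1 kcal/mol in free energy (low modes after Grimme, 1 atm) above the reactant at its lowest located minimum at ωB97M-V/def2-TZVP//B3LYP-D3(BJ)/def2-SVP in the gas phase. And the standard state? The two treatments then stand at a barrier of 25.3 kcal/mol in free energy (harmonic, 1 M) above the reactant at its lowest located minimum at ωB97M-V/def2-TZVP//B3LYP-D3(BJ)/def2-SVP in the gas phase and a barrier of 25.1 kcal/mol in free energy (low modes after Grimme, 1 M) above the reactant at its lowest located minimum at ωB97M-V/def2-TZVP//B3LYP-D3(BJ)/def2-SVP in the gas phase.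

From where is the barrier counted? One molecule enters this step, so the zero lies on that molecule. The end of the path offers a starting point of its own, and that count stands at a barrier of 25.0 kcal/mol in electronic energy above the minimum at the reactant end of the path at ωB97M-V/def2-TZVP//B3LYP-D3(BJ)/def2-SVP in the gas phase.

Where does the step lead? The calculation finds a 3.1 kcal/mol reaction energy in electronic energy between the minima at the two ends of the path at ωB97M-V/def2-TZVP//B3LYP-D3(BJ)/def2-SVP in the gas phase. The step also shows an 8.2 kcal/mol reaction energy in electronic energy between the minima at the two ends of the path at B3LYP-D3(BJ)/def2-SVP in the gas phase.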